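`O=C1CC[N+:8](=[CH2:1])[N-:9]1.Fc1ccccc1[C:7]#[CH:2]>>O=C1CC[N:8]2[CH2:1][CH:2]=[C:7](c3ccccc3F)[N:9]12`

`O=C1CC[N+:8](=[CH2:1])[N-:9]1.Fc1c(F)c(F)c([C:7]#[CH:2])c(F)c1F>>O=C1CC[N:8]2[CH2:1][CH:2]=[C:7](c3c(F)c(F)c(F)c(F)c3F)[N:9]12`

Each of the two reactions drawn here, read from left to right, is a 1,3-dipolar cycloaddition of an azomethine imine to an alkyne.

The azomethine imine is the same molecule in the 2-fluorophenyl member and the pentafluorophenyl member: a five-membered ring of two adjacent nitrogens, two methylene carbons and a carbonyl carbon. N9 carries the formal negative charge and is bonded to the carbonyl carbon; N8 carries the formal positive charge and is doubly bonded to the exocyclic methylene carbon C1. The alkyne is terminal in each member: C2 bears a hydrogen and C7 bears an aryl ring. Two bonds form: C1-C2 joins the methylene end of the azomethine imine to the hydrogen-bearing alkyne carbon, and N9-C7 joins the negatively charged nitrogen to the aryl-bearing alkyne carbon. In the same step, C1-N8 drops to a single bond and C2-C7 drops to a double bond. The changed group is the aryl ring on C7, an atom that gains a bond. The 2-fluorophenyl member has one fluorine on that ring, at a carbon next to the ring carbon bonded to C7; the pentafluorophenyl member has fluorine on all five remaining ring carbons. Each product has two five-membered rings that share the nitrogen-nitrogen bond, and the new ring runs through N8, C1, C2, C7 and N9.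

Gaps of 1.0 kcal/mol or less are left uncalled; the numbers compared are electronic energies in the gas phase; both members' barriers are counted from the separated molecules; one set of geometries, from B3LYP-D3(BJ)/def2-SVP, serves both levels. At M06-2X/def2-TZVP, the 2-fluorophenyl member has a barrier of 7.8 kcal/mol and the pentafluorophenyl member one of 5.9 kcal/mol; between the two lies a gap of 1.9 kcal/mol, the pentafluorophenyl member being the lower. For the 2-fluorophenyl member the barrier at ωB97M-V/def2-TZVP is 7.0 kcal/mol, for the pentafluorophenyl member it is 4.8 kcal/mol, a gap of 2.2 kcal/mol with the pentafluorophenyl member as the lower. Going from M06-2X/def2-TZVP to ωB97M-V/def2-TZVP, the barrier of the 2-fluorophenyl member moves by -0.8 kcal/mol, that of the pentafluorophenyl member by -1.1 kcal/mol; taken as the pentafluorophenyl member's barrier less the 2-fluorophenyl member's, the gap is -1.9 kcal/mol at M06-2X/def2-TZVP and -2.2 kcal/mol at ωB97M-V/def2-TZVP, a move of 0.3 kcal/mol. Taking the counted pairs of the class together, 259 pairs of 252 reactions, a single barrier moves by a median of 1.0 kcal/mol, the gap of a pair by a median of 0.2 kcal/mol, signs left aside; eight of ten gaps stay within 0.4 kcal/mol; where the gap is called at M06-2X/def2-TZVP, in 197 pairs, the order holds at ωB97M-V/def2-TZVP in 196, turns in none and is too close to call in 1; the class's count takes in this pair too. If a further pair of this class is in question, the gap at ωB97M-V/def2-TZVP is usually found within 0.4 kcal/mol of the gap at M06-2X/def2-TZVP; the barriers themselves move at least twice as far: 1.0 kcal/mol in the median against 0.2 kcal/mol; these numbers are on the change of level alone, not on how true either level is. Here the gap moves by 0.3 kcal/mol, which is within the allowance of 0.4 kcal/mol; the pentafluorophenyl member has the lower barrier at M06-2X/def2-TZVP and at ωB97M-V/def2-TZVP alike: the order holds.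

How often such an estimate holds was counted on some computed cases of the class; for further cases it may hold less often.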